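`CO[C:8]1=[C:10](C)[C@H:7]2[C:2](C(F)(F)F)=[CH:5][C@@H:3]1[C:6](=O)[O:9]2>>O=[C:6]=[O:9].CO[c:8]1[cH:3][cH:5][c:2](C(F)(F)F)[cH:7][c:10]1C`

`CO[C:2]1=[CH:5][C@@H:3]2[C:6](=O)[O:9][C@H:7]1[C:10](C)=[C:8]2OC>>CO[c:2]1[cH:5][cH:3][c:8](OC)[c:10](C)[cH:7]1.O=[C:6]=[O:9]`

The two reactions shown share their class: either one, taken from left to right as drawn, is a retro-Diels-Alder loss of carbon dioxide from the bicyclic adduct of a 2-pyrone and an alkyne.

The trifluoromethyl member and the methoxy member share their bicyclic frame on the left-hand side: the bridgeheads C3 and C7 are linked by a bridge of C8 and C10, a bridge of C2 and C5, and an ester bridge of C6 and O9, with C6 the carbonyl carbon. In both members, C8 carries a methoxy group and C10 a methyl group, and the right-hand side is carbon dioxide plus a substituted benzene ring.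

Reading across the arrow, two bonds break in both members, C3-C6 and C7-O9, and no link appears between atoms that were unconnected on the left. O9-C6 rises to a double bond, and C6 with its two oxygens is the carbon dioxide. The atoms C2, C5, C3, C8, C10 and C7 make up the benzene ring. C3-C5, C3-C8, C2-C7 and C7-C10 are single bonds on the left and gain double-bond character. C5-C2 and C8-C10 stand as double bonds on the left and as benzene ring bonds on the right.

The one group that changes stands on C2: a trifluoromethyl group in the trifluoromethyl member, a second methoxy group in the methoxy member. On the left-hand side, C2 is bonded to C7, where C7-O9 breaks, and lies two bonds away from C3, where C3-C6 breaks. On the right-hand side, the group sits on the benzene ring between C5 and C7, opposite C8.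

Only the level changes; the reaction energies stay electronic and in the gas phase; reaction energies are ranked with their signs, the more negative being the lower, and not ranked at 1.0 kcal/mol or less apart; the structures of reactants and products were optimised once, at B3LYP-D3(BJ)/def2-SVP, and both levels use them; a reaction energy is, for both members, the difference between the separate, relaxed molecules of the two sides, left-hand side subtracted from right-hand side.

The trifluoromethyl member has a reaction energy of -55.6 kcal/mol at B3LYP/def2-SVP, the methoxy member one of -51.3 kcal/mol, so that the trifluoromethyl member lies 4.3 kcal/mol lower.

At B3LYP-D3(BJ)/def2-SVP the trifluoromethyl member shows a reaction energy of -50.0 kcal/mol, the methoxy member one of -45.8 kcal/mol; the difference comes to 4.2 kcal/mol, and the lower value belongs to the trifluoromethyl member.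

Subtracting the trifluoromethyl member's reaction energy from the methoxy member's gives the energy of a formal exchange: the methoxy member's reaction forwards, the trifluoromethyl member's backwards.

From B3LYP/def2-SVP to B3LYP-D3(BJ)/def2-SVP, +5.6 kcal/mol is the shift of the trifluoromethyl member's reaction energy and +5.5 kcal/mol that of the methoxy member's; that takes the difference from +4.3 kcal/mol to +4.2 kcal/mol: a change of 0.1 kcal/mol.

For 326 pairs from 245 reactions of the class, the median shift of a reaction energy is 5.8 kcal/mol in size, the median change of a difference 0.2 kcal/mol; eight in ten differences change by 0.4 kcal/mol or less; a lower member is named at B3LYP/def2-SVP in 248 pairs; at B3LYP-D3(BJ)/def2-SVP that member stays lower in 236, gives way in none, and the call is too close in 12; this pair was itself counted.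

On a further pair from this class, take the difference at B3LYP-D3(BJ)/def2-SVP to be its value at B3LYP/def2-SVP: within 0.4 kcal/mol of that value eight times out of ten; in 236 of the 248 ranked pairs the lower member stays the same; for a single reaction energy the median shift is 5.8 kcal/mol, two times the difference's 0.2 kcal/mol or more; the counts compare one setting with the other and give no verdict on either level.

For this pair the rule is off by 0.1 kcal/mol, a miss within the 0.4 kcal/mol that covers eight pairs in ten; the ranking is the same both times: the trifluoromethyl member lies lower at B3LYP/def2-SVP and at B3LYP-D3(BJ)/def2-SVP.

How often such an estimate holds was counted on some computed cases of the class; for further cases it may hold less often.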